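One drawing to start from: `CO[B:3](OC)[CH2:6][C:5](c1cccc(Cl)c1)=[O:4]>>CO[B:3](OC)[O:4][C:5](c1cccc(Cl)c1)=[CH2:6]`. The step drawn here, read from left to right, is a 1,3-shift of boron from carbon to oxygen in an alpha-boryl ketone. The forecaster pictured B3 migrating from C6 over to O4 through a cyclic arrangement of B3, C6, C5 and O4.

I check that against the drawing before going on. B3 is bonded to C6 and carries two methoxy groups. C6 is a methylene carbon joined to C5. C5 holds the carbonyl oxygen O4 and a phenyl ring with chlorine at the meta position. The drawing settles what changes: B3-C6 breaks and B3-O4 forms. On the right-hand side C6-C5 rises to a double bond and C5-O4 drops to a single bond. That much I can commit to with no calculation at all.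

Now the forecaster's chain of thought. The forecaster reasoned that the two methoxy groups would push lone-pair density into the empty orbital on boron. It reasoned that this would dampen the Lewis acidity of boron and weaken the early approach of O4 to B3. That damping should raise the barrier, and it should leave the forming bond long at the transition state. The forecaster reasoned that swapping a boron-carbon bond for a stronger boron-oxygen bond would make the step exothermic. By that argument the transition state should not be very late. The migrating boron would also have to stay partly bonded to both ends at once. The forecaster concluded that this would place the transition state roughly midway in bond-order terms. It then settled on one figure for the barrier and one distance for each of the two bonds at boron, and it expected a central transition state.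

I turn to the calculation and take one item at a time. I begin with the bond that breaks. For B3-C6 the optimised structures give a B3-C6 distance of 1.60 Å at the reactant end of the path and a B3-C6 distance of 1.89 Å at the transition state. The forecast of 2.05 Å for B3-C6 was 0.16 Å too long.

Now the bond that forms. The saddle geometry has a B3-O4 distance of 1.58 Å. The forecast of 1.80 Å for B3-O4 was 0.22 Å too long. The finished bond comes to a B3-O4 distance of 1.38 Å at the product end of the path.

Distances alone leave me short of a view of the bonding, so I want the electrons too. The charges are IAO charges and the bond orders are of Wiberg's kind, in the IAO basis, at B3LYP-D3(BJ)/def2-SVP. I start with the atoms. For boron I note 0.49 e on B3 at the reactant end of the path and 0.56 e on B3 at the transition state. For the oxygen I note -0.43 e on O4 at the reactant end of the path and -0.41 e on O4 at the transition state. For the methylene carbon I note -0.46 e on C6 at the reactant end of the path and -0.45 e on C6 at the transition state.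

Then the bonds. The two bonds at boron show a B3-O4 bond order of 0.64 and a B3-C6 bond order of 0.50. The carbon frame shows a C6-C5 bond order of 1.31 and a C5-O4 bond order of 1.29. How far has each bond at boron come? B3-O4 stands at 61% of its change in bond order. B3-C6 stands at 46% of its change in bond order. On average the two forming and breaking bonds stand at 54% of their change in bond order, and the calculation adds a synchronicity of 0.86 at the transition state. The blind forecast that the transition state would be central holds: this is a central transition state.

Is there anything between the two ends? The path runs in one stage.

That leaves the energy. What follows is electronic energy at ωB97X-D/def2-SVP on geometries from B3LYP-D3(BJ)/def2-SVP in the gas phase wherever nothing else is named, with each barrier counted from the minimum at the reactant end of the path. I settle the overall balance of the step here: the calculation lands on a -7.5 kcal/mol reaction energy in electronic energy between the minima at the two ends of the path at ωB97X-D/def2-SVP//B3LYP-D3(BJ)/def2-SVP in the gas phase.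

Does a surrounding medium change the climb? Going from the gas phase to a conductor-like polarizable continuum model of acetonitrile at B3LYP-D3(BJ)/def2-SVP, in electronic energy, lowers the barrier, counted from the reactant at its lowest located minimum, by 1.6 kcal/mol. Going from the gas phase to a conductor-like polarizable continuum model of toluene at B3LYP-D3(BJ)/def2-SVP, in electronic energy, moves the barrier, counted from the reactant at its lowest located minimum, by 0.8 kcal/mol, which counts as about the same.

Now the height itself, method by method. On the geometries optimised at B3LYP-D3(BJ)/def2-SVP, the saddle point's and those of the minima on both sides, the barrier in electronic energy above the minimum at the reactant end of the path in the gas phase comes to 29.2 kcal/mol at B3LYP-D3(BJ)/def2-SVP, 28.6 kcal/mol at B3LYP/6-31G(d), 28.0 kcal/mol at M06-2X/6-311+G(d,p), 26.5 kcal/mol at PBE0-D3(BJ)/def2-SVP and 29.0 kcal/mol at ωB97X-D/def2-SVP. The blind forecast of 20.0 kcal/mol for the barrier in electronic energy above the minimum at the reactant end of the path at ωB97X-D/def2-SVP//B3LYP-D3(BJ)/def2-SVP in the gas phase was 9.0 kcal/mol too low.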